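`COC1=[CH:3][C@@:4]2(C3OCCO3)[N:6]=[N:8][C@@H:2]1[N:7]=[N:5]2`

Look at the two bridgehead carbons of the reactant and ask what each one carries. C4 bears a dioxolane ring, joined through the ring carbon that stands between its two oxygens, and next to C4 lies C3, which carries a hydrogen. C2 bears a hydrogen, and next to it lies the carbon with the methoxy group. Here is the step as drawn: `COC1=[CH:3][C@@:4]2(C3OCCO3)[N:6]=[N:8][C@@H:2]1[N:7]=[N:5]2>>COc1[cH:2][n:8][n:6][c:4](C2OCCO2)[cH:3]1.[N:5]#[N:7]`. The step drawn here, read from left to right, is a retro-Diels-Alder loss of dinitrogen from the bicyclic adduct of an azine and an alkyne. What stands on the left? One molecule, a bicycle in which C2 and C4 are linked by three bridges of two atoms each: N8 with N6, N7 with N5, and the methoxy-bearing carbon with C3. Each bridge is drawn with a double bond. What stands on the right? Two molecules. One is a six-membered ring with two adjacent nitrogens, a pyridazine, which carries the methoxy group and the dioxolane ring; the other is dinitrogen. Which bonds are gone? Two bonds break, C2-N7 and N5-C4, and those two breaks free the N7-N5 unit from the bicycle. Which bonds are new? No atoms that stand apart on the left are bonded on the right. N7-N5 rises to a triple bond. In the pyridazine, C2-N8, C4-N6 and C4-C3 gain double-bond character, and N6-N8, drawn double on the left, is a ring bond. C2 and C4 are drawn as stereocentres on the left, and the right side has none. Throughout this class one molecule becomes two; the level is B3LYP-D3(BJ)/def2-SVP in the gas phase, for geometries and harmonic frequencies too; a reaction energy here is the product side's energy less the reactant side's, taken between the separate, relaxed molecules of the two sides; 298.15 K, every species an ideal gas at 1 atm; the entropy term means minus the temperature times the entropy of the product side less that of the reactant side, so lost entropy shows as a plus. A correction of -13.5 kcal/mol leads from this step's reaction energy of -61.5 kcal/mol in electronic energy to -75.0 kcal/mol in free energy. The entropy term alone comes to -12.8 kcal/mol: two molecules move and turn freely where one did, and what was vibration is now free motion; the remaining -0.7 kcal/mol of the correction comes from zero-point energy and thermal enthalpy. Across all classes, over 8,900 computed steps in which one molecule becomes two (none larger than 27 non-hydrogen atoms), the corrections centre on a median of -15.2 kcal/mol, with four in five between -17.1 kcal/mol and -13.4 kcal/mol; so the rule by the count of molecules reads, for a step of no known class: its electronic reaction energy less 15.2 kcal/mol, with 1.9 kcal/mol as the margin. That margin comes from the steps counted, most of which lose a small molecule, and does not hold for every class: many steps that split a molecule take off about 18 kcal/mol. For the 54 steps counted in this class alone the correction has a median of -13.4 kcal/mol and spans -14.3 kcal/mol to -13.1 kcal/mol in four cases of five; this step's own correction lies inside that range. On a further step of the class the estimate of the reaction energy in free energy is its electronic reaction energy less 13.4 kcal/mol, with a margin of 0.9 kcal/mol, that range's farthest reach from its median, which covers at least four in five of the counted steps; such a margin covers the correction alone and says nothing of how accurate either reaction energy is. Here the rule by the count of molecules yields -76.7 kcal/mol and the calculation -75.0 kcal/mol: a gap of 1.7 kcal/mol, inside that rule's margin of 1.9 kcal/mol. Worked with the class's median, -61.5 kcal/mol less 13.4 kcal/mol comes to -74.9 kcal/mol, which lies 0.1 kcal/mol from the computed -75.0 kcal/mol, inside the class's margin of 0.9 kcal/mol; the nearer estimate is the class's.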